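Notes to self, reacting atoms straight off the drawing: `C[C:7](=[CH2:2])[CH2:1][S@:8](C)=[N:9]C(=O)c1ccccc1F>>C[C:7]([CH2:2][N:9](C(=O)c1ccccc1F)[S:8]C)=[CH2:1]`.

As drawn, from left to right, this step is a [2,3] rearrangement of an allyl sulfilimine to an N-allyl sulfenamide.

Left side. The reactant is `[CH2:2]=[C:7](C)[CH2:1][S@:8](C)=[N:9]C(=O)c1ccccc1F`, drawn neutral, with no formal charges. S8 carries a methyl group, holds the chain through the methylene carbon C1, and is double-bonded to N9. S8 also has a configuration marked in the drawing. N9 bears an ortho-fluorobenzoyl group, joined through its carbonyl carbon. In the chain, the alkene is C2-C7, with C2 a terminal methylene and a methyl group on C7.

Right side. The product is `[CH2:1]=[C:7](C)[CH2:2][N:9]([S:8]C)C(=O)c1ccccc1F`, also drawn neutral. N9 is now a three-connected nitrogen, bound to C2, to S8 and to the carbonyl carbon of the same aroyl group. S8 has two neighbours, N9 and its methyl group, and the drawing marks no configuration there. The alkene of the chain is now C7-C1, and C1 is the terminal methylene.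

What changes between the two drawings: C2-N9 is the new bond, and C1-S8 is lost. C7-C1 rises to a double bond, while C2-C7 drops to a single bond. The sulfur-nitrogen link is present on both sides, drawn double in the reactant and single in the product. The chain is attached through C1 to sulfur on the left, and through C2 to nitrogen on the right.

A single level serves throughout, B3LYP-D3(BJ)/def2-SVP in the gas phase, for geometries and harmonic frequencies too; both reaction energies are taken between the reactant and the product, each at its lowest located minimum, the reactant side's energy being taken off the product side's; the class is one in which one molecule becomes another.

This step's reaction energy: -26.3 kcal/mol in electronic energy, -25.6 kcal/mol with zero-point energy; the correction is +0.7 kcal/mol.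

Every vibration keeps some energy even at absolute zero, its zero-point energy, and the correction is the change of that energy; no molecule is gained or lost here, so the correction reflects stiffer or softer vibrations, not more or fewer of them.

Across all classes, over 17,607 computed steps in which one molecule becomes another (none larger than 26 non-hydrogen atoms), the median correction is 0.0 kcal/mol, four in five from -0.9 kcal/mol to +1.9 kcal/mol; so the rule by the count of molecules reads, for a step of no known class: its electronic reaction energy unchanged, with 1.9 kcal/mol as the margin.

In this one class 70 steps are counted: median correction +1.1 kcal/mol, four fifths of them between +0.6 kcal/mol and +1.3 kcal/mol; this step's own correction lies inside that range.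

The reaction energy with zero-point energy of a further step of this class is estimated as its electronic reaction energy plus 1.1 kcal/mol, the margin being 0.5 kcal/mol (how far that range reaches from its median: at least four in five of the counted steps stay within that margin); such a margin covers the correction alone and says nothing of how accurate either reaction energy is.

This step by the count of molecules: -26.3 kcal/mol unchanged, against -25.6 kcal/mol from the calculation, a gap of 0.7 kcal/mol, inside the count's margin of 1.9 kcal/mol.

With the class's median instead, -26.3 kcal/mol plus 1.1 kcal/mol makes -25.2 kcal/mol, 0.4 kcal/mol away from the computed -25.6 kcal/mol, inside the class's margin of 0.5 kcal/mol; on this step the class's rule is the closer of the two. The def2-SVP basis is too small for the bonds of oxidised sulfur. On the same geometries the more reliable ωB97M-V/def2-TZVP gives this step an electronic reaction energy of -19.4 kcal/mol.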